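`C[S@@:9]([CH2:7][CH3:3])=[N:5]S(=O)(=O)C(F)(F)F`

You have one bond to make, H3-N5, and two to break, H3-C3 and C7-S9, and you can find all three in this reaction: `C[S@@:9]([CH2:7][CH3:3])=[N:5]S(=O)(=O)C(F)(F)F>>[CH2:3]=[CH2:7].C[S:9][NH:5]S(=O)(=O)C(F)(F)F`. As drawn, from left to right, this step is a syn elimination of a sulfilimine over five centres, the nitrogen taking the beta hydrogen, giving an alkene and a sulfenamide.

What stands on the left? It is a single molecule, the sulfilimine `[CH3:3][CH2:7][S@:9](C)=[N:5]S(=O)(=O)C(F)(F)F`. Look at its sulfur, S9: it carries a methyl group, an ethyl group attached through C7, and a double bond to N5, and the drawing gives it a defined configuration. Which carbon bears the hydrogen that moves? That is C3, the outer carbon of the ethyl group. And what is on the nitrogen? N5 carries a trifluoromethylsulfonyl group and, on this side, has no hydrogen at all.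

Now turn to the right, where you find two molecules. The alkene `[CH2:3]=[CH2:7]` consists of C3 and C7 with their remaining hydrogens, and C3-C7 rises to a double bond. The sulfenamide `C[S:9][NH:5]S(=O)(=O)C(F)(F)F` contains S9, N5 and H3. Where is H3 now? It is bonded to N5. What has become of the sulfur-nitrogen bond? It was drawn double on the left, and you see it drawn single on the right. And S9? It now has two neighbours, its methyl group and N5, and the drawing shows no configuration there.

In this class one molecule becomes two; everything here is at B3LYP-D3(BJ)/def2-SVP in the gas phase, the geometries and harmonic frequencies too; both reaction energies are taken between the separate, relaxed molecules of the two sides, the reactant side's energy being taken off the product side's; 298.15 K, every species an ideal gas at 1 atm. In electronic energy the reaction energy is 5.2 kcal/mol, in free energy -8.7 kcal/mol: this step's correction comes to -13.9 kcal/mol. By itself the entropy term is -11.8 kcal/mol: each of the two products has translation and rotation of its own, where the one reactant had a single share; beside the entropy term stands -2.1 kcal/mol of zero-point energy and thermal enthalpy. For the 8,144 computed steps of whatever class in which one molecule becomes two, the largest with 24 non-hydrogen atoms, the median correction is -15.1 kcal/mol, four in five from -17.1 kcal/mol to -13.3 kcal/mol; a step of an unknown class can go by this: take 15.1 kcal/mol off its electronic reaction energy, give or take 2.0 kcal/mol. That margin comes from the steps counted, most of which lose a small molecule, and does not hold for every class: many steps that split a molecule take off about 18 kcal/mol. Set apart as this class, 39 counted steps show a median correction of -14.2 kcal/mol, with -15.4 kcal/mol to -13.5 kcal/mol for four in five; this step's own correction lies inside that range. The reaction energy in free energy of a further step of this class is estimated by its electronic reaction energy less 14.2 kcal/mol, the margin being 1.2 kcal/mol (how far that range reaches from its median); what the margin covers is the correction's spread, not the error of a reaction energy. Worked on this step, the rule by the count of molecules gives -9.9 kcal/mol; computed: -8.7 kcal/mol; 1.2 kcal/mol apart, inside the count's margin of 2.0 kcal/mol. By the class's rule the estimate is 5.2 kcal/mol less 14.2 kcal/mol, or -9.0 kcal/mol: a gap of 0.3 kcal/mol to the computed -8.7 kcal/mol, inside that rule's margin of 1.2 kcal/mol; here the class's rule comes nearer.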